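The molecule `C[S@:1](=[O:2])[CH2:6]/[CH:8]=[CH:5]/C1CC1` bears a cyclopropyl group on C5, and `COc1cccc(/[CH:5]=[CH:8]/[CH2:6][S@:1](C)=[O:2])c1` bears a 3-methoxyphenyl group on C5. In both, C5 is doubly bonded to C8, and C8 is joined to the methylene carbon C6, which carries the sulfur S1 with its oxygen O2. The step of the cyclopropyl member is drawn as `C[S@:1](=[O:2])[CH2:6]/[CH:8]=[CH:5]/C1CC1>>C[S:1][O:2][C@@H:5](C1CC1)[CH:8]=[CH2:6]`. In both members C5-O2 forms and C6-S1 breaks. C8-C6 rises to a double bond, and C5-C8 and S1-O2 each drop to a single bond. C5 is an atom that gains a bond, and the changed group sits on it. At the transition state S1, O2, C5, C8 and C6 form a ring of five atoms.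

The forecaster reasoned that the ring of the 3-methoxyphenyl member would be conjugated with the C5-C8 double bond in the reactant. It expected much of that conjugation to be sacrificed on the way to the transition state. A methoxy group meta to C5 was thought to offer C5 only a mild inductive withdrawal. The forecaster concluded that the aryl group would stabilize the starting material more than the transition state. The cyclopropyl group was thought to conjugate only weakly with the alkene. The forecaster expected its bent bonds to donate into an electron-poor center developing at C5. The forecaster concluded that the cyclopropyl member would have the lower barrier and that the gap would be clear.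

Unless something else is named, an energy here is an electronic energy at ωB97M-V/def2-TZVP on geometries from B3LYP-D3(BJ)/def2-SVP in the gas phase and a barrier is counted from the reactant at its lowest located minimum. The blind forecast that the cyclopropyl member would have the lower barrier holds: the barrier in electronic energy above the reactant at its lowest located minimum at ωB97M-V/def2-TZVP//B3LYP-D3(BJ)/def2-SVP in the gas phase for the cyclopropyl member, 26.0 kcal/mol, is lower than that for the 3-methoxyphenyl member, 27.4 kcal/mol. On the size of the gap, the blind forecast of 2.0 kcal/mol for the gap by which the cyclopropyl member would lie below the other, both barriers taken in electronic energy above the reactant at its lowest located minimum at ωB97M-V/def2-TZVP//B3LYP-D3(BJ)/def2-SVP in the gas phase, came out 0.6 kcal/mol too large, which counts as a hit. In the calculation, the barrier in electronic energy above the reactant at its lowest located minimum at ωB97M-V/def2-TZVP//B3LYP-D3(BJ)/def2-SVP in the gas phase of the 3-methoxyphenyl member lies 1.4 kcal/mol above that of the cyclopropyl member.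

The transition states come next. Bond orders are Wiberg bond orders in the IAO basis, at B3LYP-D3(BJ)/def2-SVP. The cyclopropyl member shows lengths of 2.10 Å for C5-O2 and 2.53 Å for C6-S1 at the transition state of the cyclopropyl member, and the 3-methoxyphenyl member shows lengths of 2.09 Å for C5-O2 and 2.59 Å for C6-S1 at the transition state of the 3-methoxyphenyl member. For the new bond at C5, the carbon that bears the changed group, and for the overall progress, the two members are about the same in the C5-O2 distance, the mean share of their change in bond order that the two forming and breaking bonds have made and the synchronicity, all at the transition state. At the other end of the allyl unit, C6-S1 at the transition state of the cyclopropyl member, 2.53 Å, is shorter than that bond at the transition state of the 3-methoxyphenyl member, 2.59 Å. Within the cyclopropyl member, at the transition state of the cyclopropyl member, C6-S1 is further along than C5-O2, and within the other, at the transition state of the 3-methoxyphenyl member, C6-S1 is further along than C5-O2. Along the path, the transition state is central in both members.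

The step ends at structures such as `[CH2:6]=[CH:8][C@@H:5]([O:2][S:1]C)C1CC1`, with O2 on C5 and S1 still on O2. For this end point, the reaction energy in electronic energy between the reactant and the product, each at its lowest located minimum at ωB97M-V/def2-TZVP//B3LYP-D3(BJ)/def2-SVP in the gas phase for the cyclopropyl member, 2.1 kcal/mol, and that for the 3-methoxyphenyl member, 1.9 kcal/mol, are about the same. For the optimised structures themselves, the barrier in electronic energy above the reactant at its lowest located minimum at B3LYP-D3(BJ)/def2-SVP in the gas phase for the cyclopropyl member, 12.5 kcal/mol, is lower than that for the 3-methoxyphenyl member, 13.7 kcal/mol.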